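A forecaster looking at this step could see the two structures, the bonds that change, the level and the medium. It could see no number from the calculation: no energy, no length and no charge.

The step as drawn is `C[N-:1][N+:4]#[C:3]C(F)(F)F.CC(=O)N[C:7](C)=[CH2:2]>>CC(=O)N[C@@:7]1(C)[N:1](C)[N:4]=[C:3](C(F)(F)F)[CH2:2]1`.

As drawn, from left to right, this step is a 1,3-dipolar cycloaddition of a nitrile imine to an alkene.

Partner A is `C[N-:1][N+:4]#[C:3]C(F)(F)F`, which bears N1, C3 and N4, and partner B is `[CH2:2]=[C:7](C)NC(C)=O`, which bears C2 and C7.

On partner A, a trifluoromethyl group sits on C3 and a methyl group sits on N1. On partner B, C2 is a bare methylene end, while C7 bears a methyl group and an amide nitrogen. Two bonds form, C3-C2 and N1-C7, and with N4 they close a five-membered ring.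

The forecaster reasoned that the amide nitrogen on C7 would push electron density onto C2. The forecaster argued that the trifluoromethyl group would make C3 the electrophilic end of the dipole. From that pairing one would expect C3-C2 to be clearly the shorter contact at the saddle point. The forecaster thought that N1-C7 would stay the longer contact because the electron-rich end of the dipole would meet an electron-poor carbon, but that reason is mistaken: such a match in itself favours bonding. C7 was expected to hold that contact out as well, since it carries two substituents.

For the height of the barrier, the forecaster judged the electronic match to be good and expected a small gap between the frontier orbitals. The forecaster expected a cost at C7 too, from the loss of amide conjugation. The forecaster weighed these two against each other to reach a figure above the complex of the partners. The forecaster reasoned that ring formation should be strongly exothermic and that the bonds would still be long at the saddle point. The forecaster concluded that the transition state would be early.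

Now to the calculation. The path has a single stage. Its saddle point carries a single imaginary frequency of 277i cm-1.

The optimised structure there has C3-C2 at 2.30 Å at the transition state. The forecast of 2.15 Å for C3-C2 is 0.15 Å shorter than the calculated value and counts as a hit.

The second new contact stands with N1-C7 at 2.65 Å. The forecast of 2.55 Å for N1-C7 is 0.10 Å shorter than the calculated value and counts as a hit.

For comparison, the closed ring has C3-C2 at 1.51 Å at the product end of the path and N1-C7 at 1.49 Å.

Next comes the motion across the saddle point: of the stretching of the two forming bonds in the imaginary mode, C3-C2 makes up 83%, and of the stretching of the two forming bonds in the imaginary mode, N1-C7 makes up 17%.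

Then the energies. For these, unless something else is named, an energy here is an electronic energy at PBE0-D3(BJ)/def2-TZVP on geometries from B3LYP-D3(BJ)/def2-SVP in the gas phase and a barrier is counted from the complex of the two partners.

A first check swaps the medium: at B3LYP-D3(BJ)/def2-SVP, in electronic energy, the SMD (solvation model based on density) continuum model of toluene in place of the gas phase moves the barrier, counted from the complex of the two partners, by 0.0 kcal/mol: the two values count as about the same.

The same check with the other solvent reads much alike in form: at B3LYP-D3(BJ)/def2-SVP, in electronic energy, the SMD (solvation model based on density) continuum model of acetonitrile in place of the gas phase moves the barrier, counted from the complex of the two partners, by 0.2 kcal/mol: the two values count as about the same.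

Across the methods, the barrier in electronic energy above the complex of the two partners in the gas phase, always with the saddle point and the minima on both sides as optimised at B3LYP-D3(BJ)/def2-SVP, comes to 10.5 kcal/mol at B3LYP-D3(BJ)/def2-SVP, 11.0 kcal/mol at M06-2X/6-311+G(d,p), 11.5 kcal/mol at M06-2X/6-31G(d), 10.9 kcal/mol at ωB97X-D/6-311+G(d,p) and 9.2 kcal/mol at PBE0-D3(BJ)/def2-TZVP. The blind forecast of 13.0 kcal/mol for the barrier in electronic energy above the complex of the two partners at PBE0-D3(BJ)/def2-TZVP//B3LYP-D3(BJ)/def2-SVP in the gas phase lies 3.8 kcal/mol over the calculated value.

For the whole step, the calculation has a reaction energy of -64.9 kcal/mol between the minima at the two ends of the path, in electronic energy at PBE0-D3(BJ)/def2-TZVP//B3LYP-D3(BJ)/def2-SVP in the gas phase.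

That leaves the question of how far the bonds have come at the saddle point. To read the figures, note that the charges are IAO charges and the bond orders are of Wiberg's kind, in the IAO basis, at B3LYP-D3(BJ)/def2-SVP.

The two new bonds show a bond order of 0.24 for C3-C2 at the transition state and a bond order of 0.11 for N1-C7. The old bonds of the partners stand at a bond order of 1.93 for C3-N4, a bond order of 1.62 for C2-C7 and a bond order of 1.57 for N1-N4.

Between the partners, partner A has taken up 0.10 e of charge at the transition state, and partner B has given up 0.10 e of charge at the transition state.

Along the path C3-C2 changes before N1-C7. C3-C2 has made 24% of its change in bond order at the transition state, and N1-C7 has made 12% of its change in bond order.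

The two forming bonds have made 18% of their change in bond order on average.

The blind forecast that the transition state would be early holds: the saddle point is early.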